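Read from left to right, `N#Cc1ccc([C@H]2C[C@@H:7]3[CH:4]=[CH:9][C@H:8]2[C:5](=O)[O:6]3)cc1>>O=[C:5]=[O:6].N#Cc1ccc([C@H]2C[CH:7]=[CH:4][CH:9]=[CH:8]2)cc1` puts a carbonyl carbon, C5, on C8 and a ring oxygen, O6, on C7, and C5 and O6 are bonded to each other. An ester group thus bridges C7 and C8 across the six-membered carbon ring. The remaining atoms of that ring are C4 and C9, joined by a double bond, a methylene next to C7, and, next to C8, a carbon bearing a phenyl ring with a cyano group at its para position. Neither the methylene nor the aryl-bearing carbon is an end of a bond that breaks. Two bonds break, C8-C5 and C7-O6, and the atoms of the bridge leave as carbon dioxide. In the ring, C8-C9 and C4-C7 each rise to a double bond and C9-C4 drops to a single bond; in the departing fragment, O6-C5 rises to a double bond. As drawn, from left to right, this step is a retro-Diels-Alder loss of carbon dioxide from the bicyclic adduct of a 2-pyrone and an alkene. The saddle point and the minima on both sides were optimised at B3LYP-D3(BJ)/def2-SVP in the gas phase, and every other level named below is a single point on those geometries. How high is the barrier at this saddle point, what is the reaction energy, and how far do these numbers differ from one level to the next? For the energies that open the account, unless something else is named, an energy here is an electronic energy at B3LYP-D3(BJ)/def2-SVP in the gas phase, and a barrier is counted from the reactant at its lowest located minimum. The step has a 32.0 kcal/mol barrier in electronic energy above the reactant at its lowest located minimum at B3LYP-D3(BJ)/def2-SVP in the gas phase. Between its two sides the calculation finds a reaction energy in electronic energy between the separate, relaxed molecules of the two sides at B3LYP-D3(BJ)/def2-SVP in the gas phase that comes to -3.8 kcal/mol. The first single point keeps the functional and changes the basis set, and it yields a 31.5 kcal/mol barrier in electronic energy above the reactant at its lowest located minimum at B3LYP-D3(BJ)/6-31G(d)//B3LYP-D3(BJ)/def2-SVP in the gas phase. The two sides of the step then stand at a reaction energy in electronic energy between the separate, relaxed molecules of the two sides at B3LYP-D3(BJ)/6-31G(d)//B3LYP-D3(BJ)/def2-SVP in the gas phase that comes to -2.1 kcal/mol. As for the shift, going from B3LYP-D3(BJ)/def2-SVP to B3LYP-D3(BJ)/6-31G(d)//B3LYP-D3(BJ)/def2-SVP, in electronic energy in the gas phase, moves the barrier, counted from the reactant at its lowest located minimum, by 0.5 kcal/mol, which counts as about the same. The second basis set with this functional brings a 30.0 kcal/mol barrier in electronic energy above the reactant at its lowest located minimum at B3LYP-D3(BJ)/def2-TZVP//B3LYP-D3(BJ)/def2-SVP in the gas phase. Its single points give a reaction energy in electronic energy between the separate, relaxed molecules of the two sides at B3LYP-D3(BJ)/def2-TZVP//B3LYP-D3(BJ)/def2-SVP in the gas phase that comes to -10.0 kcal/mol. Set against the geometry's own level, going from B3LYP-D3(BJ)/def2-SVP to B3LYP-D3(BJ)/def2-TZVP//B3LYP-D3(BJ)/def2-SVP, in electronic energy in the gas phase, lowers the barrier, counted from the reactant at its lowest located minimum, by 2.0 kcal/mol. The other functional enters next, first with the basis set of the first single point, and there the step has a 41.3 kcal/mol barrier in electronic energy above the reactant at its lowest located minimum at M06-2X/6-31G(d)//B3LYP-D3(BJ)/def2-SVP in the gas phase. For the two sides, the single points yield a reaction energy in electronic energy between the separate, relaxed molecules of the two sides at M06-2X/6-31G(d)//B3LYP-D3(BJ)/def2-SVP in the gas phase that comes to 2.9 kcal/mol. The shift is plain: going from B3LYP-D3(BJ)/def2-SVP to M06-2X/6-31G(d)//B3LYP-D3(BJ)/def2-SVP, in electronic energy in the gas phase, raises the barrier, counted from the reactant at its lowest located minimum, by 9.4 kcal/mol. The final pairing of functional and basis set brings a 39.9 kcal/mol barrier in electronic energy above the reactant at its lowest located minimum at M06-2X/def2-TZVP//B3LYP-D3(BJ)/def2-SVP in the gas phase. The two sides there stand at a reaction energy in electronic energy between the separate, relaxed molecules of the two sides at M06-2X/def2-TZVP//B3LYP-D3(BJ)/def2-SVP in the gas phase that comes to -3.6 kcal/mol. For this last single point, going from B3LYP-D3(BJ)/def2-SVP to M06-2X/def2-TZVP//B3LYP-D3(BJ)/def2-SVP, in electronic energy in the gas phase, raises the barrier, counted from the reactant at its lowest located minimum, by 7.9 kcal/mol.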